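I start at the reactant end, with every bond still as drawn. The molecule is `C[C:2](=O)[N+:7](O)([O-:4])[CH:3](C)[OH:8]`. N7 is the centre of it. It carries a formal positive charge and four substituents: the acetyl carbon C2, a hydroxyl group, the negatively charged oxygen O4, and the carbon C3. C3 in turn holds a methyl group, a hydrogen and the hydroxyl oxygen O8, and O8 holds H8.

Now the product end. I read `CC=O` and `CC(=O)N(O)O`. Acetaldehyde has left, and the nitrogen fragment has two hydroxyl groups.

I list what must happen. N7-C3 breaks. H8-O8 breaks. O4-H8 forms. In the drawing C3-O8 rises to a double bond. One hydrogen moves from O8 to O4 and the molecule comes apart into two.

My questions are these. Do the hydrogen transfer and the cleavage at nitrogen run as one event or as separate events? Where on the path does the transition state lie? How high is the barrier?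

I need two conventions to go on. On the bonds, by bond order is meant the Wiberg bond order in the IAO basis. On the energies, what follows is electronic energy at B3LYP-D3(BJ)/def2-SVP in the gas phase wherever nothing else is named, with each barrier counted from the minimum at the reactant end of the path.

I walk along the path. I want to see where H8 stands between its two oxygens, and how N7 and C3 stand to each other. In the calculation, at 25% of the stretch of the path in which the bonds change the electronic energy at B3LYP-D3(BJ)/def2-SVP in the gas phase is 2.3 kcal/mol above the minimum at the reactant end of the path, with O4-H8 at 1.67 Å (bond order 0.15), N7-C3 at 1.63 Å (0.75), H8-O8 at 1.01 Å (0.71).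

That is one position. Next I look for the top of the path. According to the computed path, the transition state lies at 65% of the stretch of the path in which the bonds change. I look at the same three bonds there, and at 65% of the stretch of the path in which the bonds change the electronic energy at B3LYP-D3(BJ)/def2-SVP in the gas phase is 4.4 kcal/mol above the minimum at the reactant end of the path, with O4-H8 at 1.33 Å (bond order 0.34), N7-C3 at 1.87 Å (0.52), H8-O8 at 1.12 Å (0.53).

How do the three changes compare at that place? The bond orders say that at the transition state, O4-H8, N7-C3 and H8-O8 are about equally far along.

Now the height. The path itself has a barrier in electronic energy above the minimum at the reactant end of the path at B3LYP-D3(BJ)/def2-SVP in the gas phase that comes to 4.4 kcal/mol. On the same geometries the second method gives a barrier in electronic energy above the minimum at the reactant end of the path at ωB97M-V/def2-TZVP//B3LYP-D3(BJ)/def2-SVP in the gas phase that comes to 7.5 kcal/mol.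

Now the sequence. I take the two bonds to H8 as a pair. Along the path O4-H8 and H8-O8 change together. Then I pair the bond from H8 to its old oxygen with the bond at nitrogen. Along the path H8-O8 and N7-C3 change together. For the overall shape, along the path the bonds change in one stage.

I finish at the product end. I check where H8 now sits and what distance separates N7 from C3. Here at 97% of the stretch of the path in which the bonds change the electronic energy at B3LYP-D3(BJ)/def2-SVP in the gas phase is 7.1 kcal/mol below the minimum at the reactant end of the path, with O4-H8 at 1.00 Å (bond order 0.74), N7-C3 at 2.32 Å (0.13), H8-O8 at 1.65 Å (0.12).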